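How high is the barrier for this motion? That is my question for today, and I start from the drawing: `c1ccc(-c2ccc[cH:12][c:11]2-[c:6]2[n:1]n[c:7]([CH3:3])[n:10]2-[c:2]2[cH:5]ccc[c:9]2[F:8])cc1`. The origin of both energies and geometries is a neural network potential named OrbMol v2. The bond N10-C2 joins a triazole ring to a benzene ring that carries fluorine. Within the triazole ring, N10 sits between C6 and C7, and within the benzene ring, C2 sits between C5 and C9. What happens here is a turn about the bond that joins two aromatic rings, by way of the flat form. Next to the axis, C6 bears an aryl ring, C7 bears a methyl group, C5 bears a hydrogen and C9 bears a fluorine. That aryl ring is attached through C11, and it carries a phenyl group on the ring atom beside C11, on the side away from C12. H3 belongs to the methyl group, and F8 is the fluorine on C9.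

The sketch leaves me with a few questions. Which groups have to slide past each other? How far do the two ring planes come into line? Does the bond N10-C2 stretch on the way, and do the angles at C2 give way? How tight do the contacts on each edge get? Does the aryl ring on C6 join in? How far apart do the two minima lie in energy?

Now the shape at the three points. Going through the plane brings C7 past C5 and C6 past C9. At the transition state the angle between the two ring planes comes to 8°; it is about 65° at the start and about 65° at the end. The dihedral angle C7-N10-C2-C9 is 177° at the transition state. At the start N10-C2 is 1.42 Å, at the transition state 1.44 Å, at the end 1.42 Å. At the start the angle N10-C2-C5 is 121°, at the transition state 120°, at the end 121°. Where C7 passes C5, the nearest approach is H3···H5 at 1.92 Å. On the edge where C6 faces C9, the closest contact at the saddle point is C11···F8 at 2.55 Å. The potential aims to copy ωB97M-V in def2-TZVPD. A turn about C6-C11 comes with the motion. Barriers count from the starting form, as gas-phase electronic energy. The passage goes over a 19.4 kcal/mol barrier. The path started from a single starting conformer. The second minimum sits 5.0 kcal/mol above the first, and from there the molecule faces a barrier of 14.4 kcal/mol for the way back. The passage with C7 facing C9 was not computed.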